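Which bonds change in `Cc1ccc([C:3]2=[CH:6][CH2:9][S:2](=O)(=O)[C@@H:7]2C)cc1>>Cc1ccc(/[C:3]([CH:6]=[CH2:9])=[CH:7]\C)cc1.O=[S:2]=O`, and where on the path between its two ends does the saddle point lie?

Start with the bonds, then. Two have to break: C9-S2 and C7-S2, the two links that hold the sulfur atom S2 to carbon. Three others change their order between the drawn ends: C9-C6 rises to a double bond, C3-C7 rises to a double bond, and C6-C3 drops to a single bond. The step drawn here, read from left to right, is a cheletropic loss of sulfur dioxide from a 3-sulfolene to a diene.

Now walk round the reactant, `Cc1ccc([C:3]2=[CH:6][CH2:9][S:2](=O)(=O)[C@@H:7]2C)cc1`, a cyclic sulfone. Its ring has five members, four carbons and one sulfur. Going round it by label, S2 is joined to C9 and to C7, C9 is joined to C6, C6 is double-bonded to C3, and C3 is joined to C7, which closes the ring. S2 also carries two oxygens, each drawn with a double bond, and both of them stay on the sulfur and leave with it.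

Next, look at what sits on each reacting carbon. C3 bears a para-tolyl group, a benzene ring with a methyl group across from the point of attachment, and that group stays on C3 on both sides of the arrow. C7 bears a methyl group and one hydrogen, and it is the stereocentre of the reactant. C6 carries one hydrogen. C9 carries two hydrogens, a methylene group between C6 and S2. The two carbons bound to sulfur therefore differ as drawn: C9 has hydrogens alone, and C7 has a methyl group and lies next to the carbon with the aryl group.

On the right of the arrow stand two molecules. One is the diene `[CH2:9]=[CH:6]/[C:3](=[CH:7]/C)c1ccc(C)cc1`. Its chain runs C9, C6, C3, C7, with C9 now a methylene end double-bonded to C6, C6 single-bonded to C3, and C3 double-bonded to C7. The para-tolyl group stands on C3, an inner carbon of the diene, and the methyl group on C7, an outer one. The other molecule is sulfur dioxide, `O=[S:2]=O`, which is S2 with its two oxygens. The one reactant thus becomes two molecules, and the ring is gone. The four ring carbons stay linked in the same sequence, and every hydrogen stays on the carbon that carried it on the left of the arrow.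

Energies are electronic, at B3LYP-D3(BJ)/def2-SVP in the gas phase, counted from the minimum at the reactant end of the path; how far a bond has come means the share made of its change in Wiberg bond order between the path's two ends. The step has a barrier of 19.9 kcal/mol and a reaction energy of +2.4 kcal/mol. The saddle point has C9-S2 at 2.40 Å (bond order 0.31) and C7-S2 at 2.19 Å (bond order 0.41). On the mean the two breaking bonds have come 54% of their way at the saddle point; the 408 steps of its class computed alike show a median of 54%, eight of ten between 50% and 58%: this step lies inside that span. Up to a reaction energy of +1.1 kcal/mol, their median, these steps make up the half with the lower reaction energies, with saddle points at a median of 54%; the other half at 55%: within a point of each other: in this class the two halves do not part; this step is of the half with the higher reaction energies. Beside two other classes computed alike, from the most downhill on, each with its median reaction energy and the median of how far the bonds have come at its saddle points: an epoxidation of an alkene by a peracid (the Prilezhaev reaction), 120 steps: -52.6 kcal/mol, 28%; a transfer of two hydrogens from formic acid to a carbonyl group, drawn as one step, 66 steps: -17.7 kcal/mol, 42%; this step's class, 408 steps: +1.1 kcal/mol, 54%. A next step of this step's class has 4 points to allow for around the class's median: eight of ten or more of its steps keep within that. On the same geometries the more reliable ωB97M-V/def2-TZVP gives this step a barrier of 32.9 kcal/mol and a reaction energy of +15.5 kcal/mol. At ωB97M-V/def2-TZVP the median reaction energy for this step's class would be about +14 kcal/mol in place of +1.1 kcal/mol.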